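`COC(=O)[N-:4]/[N+:2](C)=[N:7]/C.C[C:9]#[C:5]Br`

The ring in which the bonds change has five atoms: N4, N2 and N7 from one molecule, C9 and C5 from the other. The step as drawn is `COC(=O)[N-:4]/[N+:2](C)=[N:7]/C.C[C:9]#[C:5]Br>>COC(=O)[N:4]1[N:2](C)[N:7](C)[C:9](C)=[C:5]1Br`.

As drawn, from left to right, this step is a 1,3-dipolar cycloaddition of an azimine to an alkyne.

Read the left side atom by atom. In `C/[N:7]=[N+:2](\C)[N-:4]C(=O)OC` the three nitrogen atoms form an open chain. N4 carries the ester group and the formal negative charge. N2, in the middle, carries a methyl group and the formal positive charge. N7, at the other end of the chain, carries the second methyl group and is joined to N2 by a double bond. In `C[C:9]#[C:5]Br` a triple bond joins C9, which carries a methyl group, to C5, which carries the bromine.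

Now the right side. The molecule `COC(=O)[N:4]1[C:5](Br)=[C:9](C)[N:7](C)[N:2]1C` holds a ring of five atoms as drawn, with N4 bonded to C5 and N7 bonded to C9. Two new bonds close that ring: N7-C9 forms and N4-C5 forms. N7-N2 drops to a single bond, and C9-C5 drops to a double bond. The bromine stays on C5, and each methyl group stays on its atom.

The drawing leaves open how the path runs from the left side to the right, and for that the calculation takes over. Unless something else is named, an energy here is an electronic energy at B3LYP-D3(BJ)/def2-SVP in the gas phase, and a barrier is counted from the complex of the two partners. Also, the charges are IAO charges and the bond orders are of Wiberg's kind, in the IAO basis.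

The atoms to watch are N7 and C9, and N4 and C5, the pairs that the new bonds join. At 3% of the stretch of the path in which the bonds change the electronic energy at B3LYP-D3(BJ)/def2-SVP in the gas phase is 10.6 kcal/mol above the complex of the two partners, with N7-C9 at 2.58 Å (bond order 0.07), N4-C5 at 2.63 Å (0.06).

Where on this path does the transition state lie? The transition state comes at 38% of the stretch of the path in which the bonds change. Judged by how far the bond changes have come, the transition state is early.

How high does it stand? The climb comes out as a barrier in electronic energy above the complex of the two partners at B3LYP-D3(BJ)/def2-SVP in the gas phase that comes to 17.3 kcal/mol. Beside it the calculation places a barrier in electronic energy above the complex of the two partners at ωB97M-V/def2-TZVP//B3LYP-D3(BJ)/def2-SVP in the gas phase that comes to 20.3 kcal/mol.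

Do the two new bonds, N4-C5 and N7-C9, change together or one after the other? Along the path N4-C5 and N7-C9 change together. N7-C9 reaches half of its change at 57% of the stretch of the path in which the bonds change, and N4-C5 reaches half of its change at 57% of that stretch. N4-C5 and N7-C9 are about equally far along at the transition state.

Look again at N7 and C9, and at N4 and C5: at 51% of the stretch of the path in which the bonds change the electronic energy at B3LYP-D3(BJ)/def2-SVP in the gas phase is 15.4 kcal/mol above the complex of the two partners, with N7-C9 at 2.05 Å (bond order 0.47), N4-C5 at 2.07 Å (0.42). At 51% of that stretch the path is not yet at its end: the energy there lies 64.7 kcal/mol above the minimum at the product end of the path. For the whole step the calculation gives a -49.3 kcal/mol reaction energy in electronic energy between the minima at the two ends of the path at B3LYP-D3(BJ)/def2-SVP in the gas phase.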